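The step as drawn is `n1c([nH]cc1)-c1c2n(c([C@@H]3O[C@@H]([C@H]([C@]3(O)C)O)CO)c1)[n:9]cnc2N.[CH3:5][Br:1]>>c1cnc(-c2c3n(c(c2)[C@H]2[C@]([C@@H]([C@H](O2)CO)O)(C)O)[n+:9]([CH3:5])cnc3N)[nH]1.[Br-:1]`. N9 sits in the fused bicyclic system of the substrate, between a ring carbon bearing one hydrogen and the bridgehead nitrogen. The six-membered ring of that system also carries an amino group. The five-membered ring of that system carries, on the carbon beside the bridgehead nitrogen, an oxygen-containing ring with hydroxyl groups, and on another carbon a second nitrogen ring. C5 of the bromomethane bears three hydrogens and Br1. Between the two sides, N9-C5 forms and C5-Br1 breaks. In the product N9 bears a formal positive charge, and Br1 is a bromide anion. The step is a halide displacement at carbon by the ring nitrogen of a pyridine-type heteroarene. How high is the barrier of this step, in which kind of energy is it quoted, and from where is it counted?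

Now to the energies: gas-phase electronic energy is meant, measured from the separate molecules, unless noted. The neural network potential OrbMol v2 produced energies and coordinates. The calculation assigns the saddle point a barrier of 33.6 kcal/mol, in electronic energy, above the separate molecules. What does free energy make of the same saddle point? In the treatment of low modes after Grimme, the entropy of each vibration lies between that of a harmonic oscillator and that of a free rotor, the softer the vibration, the closer to the rotor, while zero-point energy and enthalpy stay harmonic. The barrier measured from the separated molecules rises by 12.9 kcal/mol when free energy (298 K, 1 atm, low modes after Grimme) is used instead of electronic energy. In free energy the step carries a barrier of 46.5 kcal/mol, in free energy, above the isolated molecules. The path started from a single initial conformer.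

What happens to the number when the two partners are taken as bound to each other at the outset of the count? Counting from the complex of the two partners instead of the separate molecules adds 6.8 kcal/mol to the electronic barrier. The saddle point then shows a barrier of 40.4 kcal/mol, in electronic energy, above the complex of the two partners. In free energy, it shows a barrier of 41.4 kcal/mol, in free energy, above the two partners' complex. The potential mimics ωB97M-V/def2-TZVPD.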